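I start with the drawing: `COC(=O)C[N+:7](=[CH2:1])[O-:8].C/[CH:4]=[CH:3]\OC(F)(F)F>>COC(=O)C[N:7]1[CH2:1][C@@H:3](OC(F)(F)F)[C@@H:4](C)[O:8]1`. C1 is a bare methylene end on N7. N7 also carries O8 and a methylene group that leads to the ester group. On the other partner, C3 carries the oxygen of the trifluoromethoxy group. C4 carries the methyl group.

As drawn, from left to right, this step is a 1,3-dipolar cycloaddition of a nitrone to an alkene.

I commit to the bonds now. C1-C3 forms. O8-C4 forms. C3-C4 drops to a single bond. C1-N7 drops to a single bond. The product holds a ring of five atoms: N7, C1, C3, C4 and O8.

How high is the climb? The forecaster reasoned that the trifluoromethyl group would weaken the donating power of its oxygen. The forecaster judged the alkene an ordinary partner, not a strongly activated one. The forecaster inferred the barrier height from an unsubstituted C1 and that alkene.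

And where does the step end? The forecaster reasoned that a carbon-nitrogen pi bond and a carbon-carbon pi bond would give way to two new sigma bonds. The forecaster expected the step to run downhill. It thought the substituted ring would temper that release.

Now I need energies. Unless something else is named, an energy here is an electronic energy at ωB97M-V/def2-TZVP on geometries from B3LYP-D3(BJ)/def2-SVP in the gas phase and a barrier is counted from the separated molecules.

The endo saddle point stands at a 14.1 kcal/mol barrier above the separated molecules, in electronic energy at ωB97M-V/def2-TZVP//B3LYP-D3(BJ)/def2-SVP in the gas phase. The blind forecast of 13.0 kcal/mol for the barrier in electronic energy above the separated molecules at ωB97M-V/def2-TZVP//B3LYP-D3(BJ)/def2-SVP in the gas phase proved 1.1 kcal/mol too low, which counts as a hit.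

Next question: what happens to that number when only the level of theory changes? Level after level on the same structures (the saddle point and the minima on both sides, from B3LYP-D3(BJ)/def2-SVP), the barrier in electronic energy above the separated molecules in the gas phase reads 6.2 kcal/mol at B3LYP-D3(BJ)/def2-SVP, 15.7 kcal/mol at B3LYP/6-31G(d), 15.7 kcal/mol at M06-2X/def2-TZVP and 14.1 kcal/mol at ωB97M-V/def2-TZVP.

I measure each shift against the level that made the geometry. From B3LYP-D3(BJ)/def2-SVP to B3LYP/6-31G(d)//B3LYP-D3(BJ)/def2-SVP the barrier, counted from the separated molecules, rises by 9.5 kcal/mol; both barriers are in electronic energy in the gas phase. The next comparison uses the same reference. From B3LYP-D3(BJ)/def2-SVP to M06-2X/def2-TZVP//B3LYP-D3(BJ)/def2-SVP the barrier, counted from the separated molecules, rises by 9.5 kcal/mol; both barriers are in electronic energy in the gas phase.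

Last, I turn to the product side. The step shows a reaction energy that comes to -28.3 kcal/mol between the minima at the two ends of the path, in electronic energy at ωB97M-V/def2-TZVP//B3LYP-D3(BJ)/def2-SVP in the gas phase. It also shows a reaction energy that comes to -24.1 kcal/mol between the minima at the two ends of the path, in electronic energy at B3LYP-D3(BJ)/def2-SVP in the gas phase. It shows a reaction energy that comes to -37.6 kcal/mol between the separate, relaxed molecules of the two sides, in electronic energy at ωB97M-V/def2-TZVP//B3LYP-D3(BJ)/def2-SVP in the gas phase. The blind forecast of -26.0 kcal/mol for the reaction energy in electronic energy between the separate, relaxed molecules of the two sides at ωB97M-V/def2-TZVP//B3LYP-D3(BJ)/def2-SVP in the gas phase proved 11.6 kcal/mol too high.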